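What can be read off the drawing, and what has to be asked of the calculation? The reactant `C=[C:6]1NC(C)(N)[CH:2]([NH2:1])[CH2:5]1` is a five-membered ring. C6 is a ring carbon that carries a methylene group outside the ring and is bonded to the ring nitrogen on one side and to C5 on the other. C5 is a ring methylene. C2, its neighbour, carries the amino nitrogen N1. Beyond C2 sits a quaternary carbon with a methyl group and a further amino group, and that carbon is joined to the ring nitrogen. In the product `C=[C:6](NC(C)(N)[CH:2]=[CH2:5])[NH2:1]` the ring is open. The bond C6-N1 forms. The bond C6-C5 breaks. The bond N1-C2 breaks. The bond C2-C5 rises to a double bond. At the saddle point the reacting atoms make a ring of four atoms.

What would one say from the structures alone? The forecaster reasoned that a shift of nitrogen joined to a fragmentation is poorly suited to a small cyclic transition state, so the barrier should be demanding. It reasoned that the stabilisation of the emerging product by its nitrogen atoms would soften that barrier somewhat. The forecaster pictured N1 swinging toward C6 while C5 departs, since the incoming nitrogen would compensate C6 for the loss. The forecaster expected the old bond from N1 to C2 to let go only once the new bond to C6 was largely in place. It expected a single saddle with two distinct stages of bond change. The forecaster thought that ring opening and nitrogen migration would balance, so the transition state should sit midway.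

Two conventions must be fixed to test any of this. On the measure of bonding, bond orders are Wiberg bond orders in the IAO basis. On energies, what follows is electronic energy at B3LYP-D3(BJ)/def2-SVP in the gas phase wherever nothing else is named, with each barrier counted from the minimum at the reactant end of the path.

Where do the atoms stand while N1 is still attached to C2 and already in reach of C6? The computed path shows that at 26% of the stretch of the path in which the bonds change the electronic energy at B3LYP-D3(BJ)/def2-SVP in the gas phase is 87.8 kcal/mol above the minimum at the reactant end of the path, with C6-N1 at 1.73 Å (bond order 0.53), C6-C5 at 1.99 Å (0.65), N1-C2 at 1.49 Å (0.94). Where is the top? The calculation answers that the transition state lies at 33% of the stretch of the path in which the bonds change. On its character: the blind forecast that the transition state would be central holds: judged by how far the bond changes have come, the transition state is central.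

How high is it? The path's own summit amounts to a 90.9 kcal/mol barrier in electronic energy above the minimum at the reactant end of the path at B3LYP-D3(BJ)/def2-SVP in the gas phase. A second functional on the same geometry yields a 91.2 kcal/mol barrier in electronic energy above the minimum at the reactant end of the path at ωB97M-V/def2-TZVP//B3LYP-D3(BJ)/def2-SVP in the gas phase. Set against that, the blind forecast of 54.0 kcal/mol for the barrier in electronic energy above the minimum at the reactant end of the path at B3LYP-D3(BJ)/def2-SVP in the gas phase lies 36.9 kcal/mol under the calculated value.

What remains to be done beyond the summit? The thing to look at is the old bond of N1. In the calculation, at 76% of the stretch of the path in which the bonds change the electronic energy at B3LYP-D3(BJ)/def2-SVP in the gas phase is 63.6 kcal/mol above the minimum at the reactant end of the path, with C6-N1 at 1.44 Å (bond order 0.98), C6-C5 at 2.81 Å (0.00), N1-C2 at 1.83 Å (0.36).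

Do the bonds to nitrogen change one after the other? The blind forecast that C6-N1 would change before N1-C2 along the path holds: along the path N1-C2 lags behind C6-N1. And the ring bond against the old nitrogen bond? Here along the path C6-C5 changes before N1-C2. As to how the path is divided, the blind forecast that the path would run in two stages does not hold: the path runs in one stage.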